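`CO[C:4]1=[C:2]([N+](=O)[O-])[CH2:7][N:1]=[N:6][CH2:5]1>>CO[C:4]([C:2]([N+](=O)[O-])=[CH2:7])=[CH2:5].[N:1]#[N:6]`

`CO[C:4]1=[C:2](c2ccccn2)[CH2:7][N:1]=[N:6][CH2:5]1>>CO[C:4]([C:2](c1ccccn1)=[CH2:7])=[CH2:5].[N:1]#[N:6]`

The two reactions shown share their class: either one, taken from left to right as drawn, is a retro-Diels-Alder loss of dinitrogen from a 3,6-dihydropyridazine to a diene.

One group separates the two reactions: the nitro member carries a nitro group on C2, and the 2-pyridyl member carries a 2-pyridyl group on that carbon. On the left-hand side of each reaction stands one molecule, a six-membered ring with two adjacent nitrogen atoms. On the right-hand side stand two molecules, an open-chain diene and dinitrogen. The ring runs from C2 through C7, N1, N6, C5 and C4 and closes on C2. The bond changes are the same in both reactions. C7-N1 and C5-N6 break, which opens the ring. C7-C2 rises to a double bond, and C4-C5 does likewise. N6-N1, drawn double on the left, rises to a triple bond in dinitrogen. C2-C4 drops to a single bond and links the two double bonds of the diene. On both sides of each reaction, the changed group stands on C2, an atom whose own bonds change. From C2, the carbon C7 is one bond away and the carbon C5 two bonds away, through C4.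

Neither the kind of energy nor the medium changes: each number is an electronic reaction energy in the gas phase; a difference of 1.0 kcal/mol or less is too close to call; above that, the lower reaction energy is the more negative or less positive one; structures are not part of the comparison: reactants and products are those optimised at B3LYP-D3(BJ)/def2-SVP for both levels; both reaction energies are defined alike: the difference between the separate, relaxed molecules of the two sides, with the left-hand side subtracted.

The nitro member has a reaction energy of -37.0 kcal/mol at B3LYP/def2-SVP, the 2-pyridyl member one of -33.8 kcal/mol: a difference of 3.2 kcal/mol, and the nitro member lies lower.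

For the reaction energy at B3LYP-D3(BJ)/def2-SVP the calculation returns -33.2 kcal/mol for the nitro member and -30.1 kcal/mol for the 2-pyridyl member; the two differ by 3.1 kcal/mol, with the nitro member the lower.

The difference, the 2-pyridyl member's reaction energy less the nitro member's, is itself a reaction energy: that of a formal exchange, the 2-pyridyl member's reaction run forwards and the nitro member's run backwards.

The step from B3LYP/def2-SVP to B3LYP-D3(BJ)/def2-SVP changes the reaction energy of the nitro member by +3.8 kcal/mol and that of the 2-pyridyl member by +3.7 kcal/mol; the difference reads +3.2 kcal/mol at B3LYP/def2-SVP and +3.1 kcal/mol at B3LYP-D3(BJ)/def2-SVP and so changes by 0.1 kcal/mol.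

In this class, where 315 pairs of 253 reactions are counted, the median sizes are 4.3 kcal/mol for the shift of a reaction energy and 0.4 kcal/mol for the change of a difference; in eight pairs out of ten the change stays at 0.9 kcal/mol or less; ranking is possible at B3LYP/def2-SVP for 237 pairs: at B3LYP-D3(BJ)/def2-SVP the ranking comes out the same in 217, opposite in none, too close to call in 20; that count includes this pair.

For a pair of the class that was not counted, estimate the difference at B3LYP-D3(BJ)/def2-SVP by the one at B3LYP/def2-SVP; eight times out of ten the two lie within 0.9 kcal/mol; the lower member stays the lower in 217 of 237 pairs that can be ranked; for a single reaction energy the median shift is 4.3 kcal/mol, two times the difference's 0.4 kcal/mol or more; whether either level is right in itself, these counts do not say.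

This pair: a change of 0.1 kcal/mol in the difference, within the 0.9 kcal/mol that covers eight pairs in ten; at B3LYP/def2-SVP as at B3LYP-D3(BJ)/def2-SVP, the lower reaction energy belongs to the nitro member.

How often such an estimate holds was counted on some computed cases of the class; for further cases it may hold less often.

With the geometries unchanged, a better level, ωB97M-V/def2-TZVP, gives reaction energies of -39.1 kcal/mol for the nitro member and -38.1 kcal/mol for the 2-pyridyl member. By those values the two reaction energies are too close to rank.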